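`C[C@H:7]1[CH:1]=[C:5](c2cccc(C#N)c2)[CH2:6][S:2]1(=O)=O`

Look at C7-S2 and C6-S2 in this reaction, `C[C@H:7]1[CH:1]=[C:5](c2cccc(C#N)c2)[CH2:6][S:2]1(=O)=O>>C/[CH:7]=[CH:1]\[C:5](c1cccc(C#N)c1)=[CH2:6].O=[S:2]=O`: those two bonds have to break, and what must be made in their place are double bonds at C7-C1 and C5-C6.

The step drawn here, read from left to right, is a cheletropic loss of sulfur dioxide from a 3-sulfolene to a diene.

What is the reactant? Start at S2, which carries two oxygens, each doubly bonded as drawn, and is held by two carbons, C7 and C6. Walk round the ring from there: S2, C7, C1, C5, C6 and back to S2, five atoms in all, with one double bond, C1-C5. And what sits on each carbon? C7 bears a methyl group and one hydrogen, and it is a stereocentre as drawn. C1 bears one hydrogen. C5 bears no hydrogen, but a phenyl ring with a cyano group in the meta position. C6 is a methylene group, with two hydrogens.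

Now the changes. C7-S2 breaks and C6-S2 breaks, and S2 departs with its two oxygens as `O=S=O`. C1-C5 drops to a single bond. C7-C1 rises to a double bond, and C5-C6 rises to a double bond.

What do you have at the end? An open chain, `[CH2:6]=[C:5](/[CH:1]=[CH:7]\C)c1cccc(C#N)c1`, whose only ring is the phenyl ring. Its C7-C1 double bond is drawn cis, with the methyl group on C7 and C5 on C1 on the same side. C6 is now a methylene end, and the stereocentre at C7 is gone.

Gas phase, electronic energies, barriers from the reactant at its lowest located minimum; the geometries come from B3LYP-D3(BJ)/def2-SVP.

Between M06-2X/def2-TZVP and ωB97M-V/def2-TZVP this step's barrier moves by +1.9 kcal/mol: from 35.8 kcal/mol to 37.7 kcal/mol.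

Over 477 steps of the class, computed alike, that change has a median of +2.1 kcal/mol; its middle eight tenths run from +1.7 kcal/mol to +2.7 kcal/mol: this step lies inside that span.

In eight of ten or more of these steps the class's median, added to the barrier at M06-2X/def2-TZVP, gave the barrier at ωB97M-V/def2-TZVP to within 0.6 kcal/mol: on a next step of the class computed alike allow for that much.

For this step the sum is 37.9 kcal/mol and the barrier at ωB97M-V/def2-TZVP 37.7 kcal/mol: 0.2 kcal/mol apart, within the allowance.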